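`C=[CH:2][C@H:1](N)[C:4](=O)[OH:9]`

I start with the bonds. C2-O9 forms. C1-C2 breaks. C4-O9 breaks. C1-C4 rises to a double bond. That is the whole change, and I read it off `C=[CH:2][C@H:1](N)[C:4](=O)[OH:9]>>N[CH:1]=[C:4]=O.C=[CH:2][OH:9]`.

Now I place the atoms. In `C=[CH:2][C@H:1](N)[C:4](=O)[OH:9]`, C1 carries the amino group, the vinyl carbon C2 and the carboxyl carbon C4. O9 is the hydroxyl oxygen on C4. The hydroxyl group has to leave C4 and land on C2, while C2 lets go of C1. What remains of C1 and C4 is `NC=C=O`. The vinyl group with its new oxygen is `C=CO`.

I count the reacting atoms: C1, C2, O9, C4. At the saddle point they form a ring of four atoms. One molecule goes in, two come out.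

The saddle point and the minima on both sides were optimised at B3LYP-D3(BJ)/def2-SVP. The other levels are single points on those geometries.

Here are my questions. How high is the barrier for this step? What does each of the other levels make of it? What does the dispersion term do to it?

I need a convention before any energy: unless something else is named, an energy here is an electronic energy at B3LYP-D3(BJ)/def2-SVP in the gas phase, and a barrier is counted from the minimum at the reactant end of the path.

I take the barriers now, level by level. With the saddle point and the minima on both sides kept as optimised at B3LYP-D3(BJ)/def2-SVP, the barrier in electronic energy above the minimum at the reactant end of the path in the gas phase comes to 95.2 kcal/mol at B3LYP-D3(BJ)/def2-SVP, 95.6 kcal/mol at B3LYP/def2-SVP and 97.6 kcal/mol at M06-2X/def2-TZVP.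

Next I turn to the two ends of the path. For the geometry's own level, the calculation finds a reaction energy in electronic energy between the minima at the two ends of the path at B3LYP-D3(BJ)/def2-SVP in the gas phase that comes to 42.6 kcal/mol. Leaving the dispersion term out, I get a reaction energy in electronic energy between the minima at the two ends of the path at B3LYP/def2-SVP//B3LYP-D3(BJ)/def2-SVP in the gas phase that comes to 41.5 kcal/mol. The remaining level yields a reaction energy in electronic energy between the minima at the two ends of the path at M06-2X/def2-TZVP//B3LYP-D3(BJ)/def2-SVP in the gas phase that comes to 43.6 kcal/mol.

Now the shifts of the barrier, in the same order. As for dispersion, at B3LYP-D3(BJ)/def2-SVP, in electronic energy, the D3(BJ) dispersion term moves the barrier, counted from the minimum at the reactant end of the path, by 0.4 kcal/mol, which counts as about the same. Then the remaining level: in electronic energy in the gas phase, the change from B3LYP-D3(BJ)/def2-SVP to M06-2X/def2-TZVP//B3LYP-D3(BJ)/def2-SVP raises the barrier, counted from the minimum at the reactant end of the path, by 2.4 kcal/mol.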